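The bonds to be made in `O=C(c1cccc([C:4]#[N+:8][S-:1])c1)C(F)(F)F.N#C[C:2]#[C:5]C#N>>N#C[c:2]1[c:4](-c2cccc(C(=O)C(F)(F)F)c2)[n:8][s:1][c:5]1C#N` are C4-C2 and S1-C5, and no bond in it is broken outright.

As drawn, from left to right, this step is a 1,3-dipolar cycloaddition of a nitrile sulfide to an alkyne.

Which molecule brings which atoms? The nitrile sulfide `O=C(c1cccc([C:4]#[N+:8][S-:1])c1)C(F)(F)F` brings a chain of three atoms: C4, N8 and S1. C4 is triple-bonded to N8, N8 bears the formal positive charge, and S1, at the end of the chain, bears the formal negative charge. The alkyne `N#C[C:2]#[C:5]C#N` brings C2 and C5, joined by a triple bond.

What sits at these atoms beyond the chain and the triple bond? C4 carries a benzene ring, and that ring holds a trifluoroacetyl group in the meta position to C4. N8 and S1 carry no further group. C2 and C5 each carry one cyano group. The alkyne is symmetric as drawn, and the labels alone tell its two carbons apart.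

Which end meets which? C4, the carbon end of the chain, meets C2, and S1, the sulfur end, meets C5.

What becomes of the two triple bonds? C4-N8 and C2-C5 each remain a bond between the same two atoms, and the product draws each of them as a ring bond.

What is new in the product `N#C[c:5]1[s:1][n:8][c:4](-c2cccc(C(=O)C(F)(F)F)c2)[c:2]1C#N`? It has a five-membered ring of S1, N8, C4, C2 and C5, closed by the two new bonds. The formal charges on N8 and S1 are gone. C4 keeps its benzene ring as a substituent on the new ring, and C2 and C5 keep their cyano groups there.

Counted from the complex of the two partners: electronic energies, gas phase, geometries from B3LYP-D3(BJ)/def2-SVP throughout. The two molecules first bind to a complex that lies 7.8 kcal/mol below them at B3LYP-D3(BJ)/def2-SVP; from the separated molecules the saddle point stands at 1.9 kcal/mol: the barriers here count from the complex, where the climb starts. One caution: in a basis of this size each partner borrows the other's basis functions once the two are close, which lowers the complex and the transition state by a few kcal/mol against the separated molecules (basis-set superposition).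

-0.7 kcal/mol: by so much this step's barrier moves from B3LYP-D3(BJ)/def2-SVP, 9.7 kcal/mol, to ωB97M-V/def2-TZVP, 9.0 kcal/mol. Its class, 363 steps computed alike, has a median of +2.1 kcal/mol for that change, with eight of ten from +0.8 kcal/mol to +3.1 kcal/mol: this step lies under the lower end of that span. For a next step of this class computed alike: add the class's median to the barrier at B3LYP-D3(BJ)/def2-SVP and allow for 1.3 kcal/mol: in eight of ten or more of these steps the sum lay that near the barrier at ωB97M-V/def2-TZVP. This step's own sum, 11.8 kcal/mol, misses its barrier at ωB97M-V/def2-TZVP by 2.8 kcal/mol: more than the allowance; without the median added the miss is 0.7 kcal/mol; this step is one of the 363 steps counted.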